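Let me read this step slowly. I start at the reactant end of the path, with the ring whole and every bond as drawn. The step, with its labels, is `C[C@H:3]1[CH:5]=[C:7](C2CCCC2)[CH2:4][S:1]1(=O)=O>>C/[CH:3]=[CH:5]\[C:7](C1CCCC1)=[CH2:4].O=[S:1]=O`. As drawn, from left to right, this step is a cheletropic loss of sulfur dioxide from a 3-sulfolene to a diene.

I read the reactant now. It is a five-membered ring. Going round it I meet S1, C3, C5, C7, C4 and then S1 again. S1 carries two oxygens, each by a double bond, so S1 has four neighbours. C3 carries a methyl group and one hydrogen, and it is a stereocentre. C4 is a methylene group. C7 carries the cyclopentyl group. C5 and C7 share the one carbon-carbon double bond of the ring.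

Now the right-hand side. I see two molecules: the diene `[CH2:4]=[C:7](/[CH:5]=[CH:3]\C)C1CCCC1` and sulfur dioxide, `O=[S:1]=O`. S1 has kept its two oxygens and has lost both carbons. The four carbons C3, C5, C7 and C4 now form an open chain. The methyl group is still on C3, and the cyclopentyl group is still on C7. C3 is a stereocentre no longer.

I write down what must change. C3-S1 breaks. C4-S1 breaks. C3-C5 rises to a double bond. C7-C4 rises to a double bond. C5-C7 drops to a single bond. That makes five changes. No new connection appears: every carbon-carbon bond on my list is already there in the ring. The cyclopentyl ring stays out of it.

The open questions are plain. How high is the barrier? Where on the path does the transition state lie? Does the path run in one stage, or does it stop somewhere on the way? And how long are the two carbon-sulfur bonds at the top?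

I fix the terms now. Throughout, barriers are counted from the minimum at the reactant end of the path; unless something else is named they are given in electronic energy, in the gas phase, at B3LYP-D3(BJ)/def2-SVP. For the state of each bond, bond orders are Wiberg bond orders in the IAO basis.

The two carbon-sulfur bonds are what I watch along the path. I begin with them at a point near the start of the stretch. 3% into the stretch of the path in which the bonds change, the electronic energy at B3LYP-D3(BJ)/def2-SVP in the gas phase stands at 6.9 kcal/mol above the minimum at the reactant end of the path; C3-S1 is 1.95 Å long (bond order 0.66), C4-S1 is 1.86 Å long (0.72).

Now the top of the climb. How high is it? The calculation finds a barrier of 23.4 kcal/mol in electronic energy above the minimum at the reactant end of the path at B3LYP-D3(BJ)/def2-SVP in the gas phase. Beside it stands a barrier of 38.9 kcal/mol in electronic energy above the minimum at the reactant end of the path at ωB97M-V/def2-TZVP//B3LYP-D3(BJ)/def2-SVP in the gas phase.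

I want the place of that top along the path. The transition state comes at 52% of the stretch of the path in which the bonds change. I also want to know where the bond changes put it. Judged by how far the bond changes have come, the transition state is central. Then the shape of the whole path. The path runs in one stage.

Now I stand at the saddle point and read the same two carbon-sulfur bonds again. 52% into the stretch of the path in which the bonds change, the electronic energy at B3LYP-D3(BJ)/def2-SVP in the gas phase stands at 23.4 kcal/mol above the minimum at the reactant end of the path; C3-S1 is 2.45 Å long (bond order 0.27), C4-S1 is 2.23 Å long (0.40). At 52% of that stretch the path is not yet at its end: the energy there lies 20.2 kcal/mol above the minimum at the product end of the path. The step has a reaction energy in electronic energy between the minima at the two ends of the path at B3LYP-D3(BJ)/def2-SVP in the gas phase that comes to 3.2 kcal/mol. For steps of this kind the more reliable ωB97M-V/def2-TZVP puts the reaction energy about 13 kcal/mol higher than B3LYP-D3(BJ)/def2-SVP does, which would make it about +16 kcal/mol for this step.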